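Look at what sits on the reacting atoms in `Br[C:8]#[N+:2][O-:5].C[C:4](C)=[CH:3]c1cccc(Cl)c1>>C[C:4]1(C)[O:5][N:2]=[C:8](Br)[C@H:3]1c1cccc(Cl)c1`. C8 carries a bromine and is joined by a triple bond to N2, which bears the formal plus charge and holds O5, the atom with the formal minus charge. On the alkene, C3 carries one hydrogen and an aryl ring with a chlorine on it, while C4, at the other end of the double bond, carries two methyl groups. The step drawn here, read from left to right, is a 1,3-dipolar cycloaddition of a nitrile oxide to an alkene. As drawn, C8-C3 forms and O5-C4 forms, C3-C4 drops to a single bond, and C8-N2 goes from a triple to a double bond. The product ring holds five atoms: C3, C4, O5, N2 and C8. The bromine stays on C8, and the aryl ring stays on C3.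

How high should the climb be? The forecaster reasoned that the bromine on C8 would lower the frontier orbital energies of the dipole somewhat. The aryl ring on C3 was thought to help a little too, by conjugating into the radical-like character that should develop there. The three substituents on the alkene should push the barrier up against a simple terminal alkene.

And how much energy should come out? The forecaster reasoned that the dipole was a high-energy species, so the step should release energy. It thought that the lost conjugation between the aryl ring and the alkene would cost a little. The forecaster argued that the two methyl groups on C4 would temper the release slightly too.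

Unless something else is named, barriers are counted from the separated molecules and given in electronic energy, in the gas phase, at ωB97M-V/def2-TZVP//B3LYP-D3(BJ)/def2-SVP. The step faces a barrier that comes to 9.4 kcal/mol above the separated molecules, in electronic energy at ωB97M-V/def2-TZVP//B3LYP-D3(BJ)/def2-SVP in the gas phase. On the height of the climb: the blind forecast of 14.0 kcal/mol for the barrier in electronic energy above the separated molecules at ωB97M-V/def2-TZVP//B3LYP-D3(BJ)/def2-SVP in the gas phase came out 4.6 kcal/mol too high.

Next comes the choice of method, and with the saddle point and the minima on both sides kept as optimised at B3LYP-D3(BJ)/def2-SVP, the barrier in electronic energy above the separated molecules in the gas phase comes to 4.5 kcal/mol at B3LYP-D3(BJ)/def2-SVP, 8.9 kcal/mol at M06-2X/6-31G(d), 13.2 kcal/mol at M06-2X/def2-TZVP and 9.4 kcal/mol at ωB97M-V/def2-TZVP. With B3LYP-D3(BJ)/def2-SVP as the reference, M06-2X/6-31G(d)//B3LYP-D3(BJ)/def2-SVP gives a barrier, counted from the separated molecules, that is 4.4 kcal/mol higher, in electronic energy in the gas phase. Likewise, with B3LYP-D3(BJ)/def2-SVP as the reference, M06-2X/def2-TZVP//B3LYP-D3(BJ)/def2-SVP gives a barrier, counted from the separated molecules, that is 8.7 kcal/mol higher, in electronic energy in the gas phase.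

The solvent models come last. The barrier, counted from the separated molecules, rises by 1.8 kcal/mol on the way from the gas phase into a conductor-like polarizable continuum model of acetonitrile, at B3LYP-D3(BJ)/def2-SVP, in electronic energy, and the barrier, counted from the separated molecules, rises by 1.3 kcal/mol on the way from the gas phase into the SMD (solvation model based on density) continuum model of acetonitrile, at B3LYP-D3(BJ)/def2-SVP, in electronic energy. The barrier, counted from the separated molecules, moves by 1.0 kcal/mol on the way from the gas phase into a conductor-like polarizable continuum model of toluene, at B3LYP-D3(BJ)/def2-SVP, in electronic energy: the two values count as about the same. With the second model, the barrier, counted from the separated molecules, rises by 1.5 kcal/mol on the way from the gas phase into the SMD (solvation model based on density) continuum model of toluene, at B3LYP-D3(BJ)/def2-SVP, in electronic energy.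

The path ends with a reaction energy of -53.6 kcal/mol between the minima at the two ends of the path, in electronic energy at ωB97M-V/def2-TZVP//B3LYP-D3(BJ)/def2-SVP in the gas phase. The geometry's own method shows a reaction energy of -43.0 kcal/mol between the minima at the two ends of the path, in electronic energy at B3LYP-D3(BJ)/def2-SVP in the gas phase. The overall step has a reaction energy of -60.3 kcal/mol between the separate, relaxed molecules of the two sides, in electronic energy at ωB97M-V/def2-TZVP//B3LYP-D3(BJ)/def2-SVP in the gas phase. The blind forecast of -48.0 kcal/mol for the reaction energy in electronic energy between the separate, relaxed molecules of the two sides at ωB97M-V/def2-TZVP//B3LYP-D3(BJ)/def2-SVP in the gas phase came out 12.3 kcal/mol too high.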